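Study notes on the imidate step, drawn as `CC(C)O/[CH:3]=[CH:2]\[CH2:7][O:6][C:4](C(F)(F)F)=[NH:1]>>CC(C)O[C@@H:3]([CH:2]=[CH2:7])[NH:1][C:4](C(F)(F)F)=[O:6]`. On the left, C3 carries the isopropoxy group and is double-bonded to C2. C2 is joined to the methylene carbon C7, which holds O6. O6 sits on C4, and C4 bears the trifluoromethyl group and the imine nitrogen N1 with its hydrogen.

The step drawn here, read from left to right, is a [3,3]-sigmatropic rearrangement of an allylic imidate to an amide (the Overman type).

Reading across the arrow, N1-C3 forms, O6-C7 breaks, C4-O6 gains double-bond character, N1-C4 drops to a single bond, C7-C2 rises to a double bond and C2-C3 drops to a single bond. At the transition state the reacting atoms N1, C4, O6, C7, C2 and C3 form a ring of six atoms, in a chair.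

From the structures alone, what about the height of the climb? The forecaster reasoned that the oxygen on C3 would stabilise positive character developing along the allyl fragment, which should lower the barrier relative to an unsubstituted allylic imidate. The forecaster reasoned that the trifluoromethyl group would make N1 a weaker nucleophile and would also make the O6-C7 bond easier to break. It concluded that the balance would be a lowered barrier. For the overall energy, the forecaster argued that the amide would be considerably more stable than the imidate. It reasoned that amide formation would outweigh the lost alkene substitution, so the step should run clearly downhill.

Now the calculation. What follows is electronic energy at ωB97M-V/def2-TZVP on geometries from B3LYP-D3(BJ)/def2-SVP in the gas phase, with each barrier counted from the reactant at its lowest located minimum, wherever nothing else is named. The saddle point has a barrier of 31.0 kcal/mol above the reactant at its lowest located minimum, in electronic energy at ωB97M-V/def2-TZVP//B3LYP-D3(BJ)/def2-SVP in the gas phase. The blind forecast of 25.0 kcal/mol for the barrier in electronic energy above the reactant at its lowest located minimum at ωB97M-V/def2-TZVP//B3LYP-D3(BJ)/def2-SVP in the gas phase lies 6.0 kcal/mol under the calculated value.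

Then the kinds of energy, one at a time. With zero-point energy included, the step has a barrier of 29.7 kcal/mol above the reactant at its lowest located minimum, in electronic energy with zero-point energy at ωB97M-V/def2-TZVP//B3LYP-D3(BJ)/def2-SVP in the gas phase. The enthalpy of activation is the heat content of the saddle point minus that of the reactant, so it takes in the zero-point term, the thermal energy of motion and the pressure-volume term. The enthalpy entry is a barrier of 29.3 kcal/mol above the reactant at its lowest located minimum, in enthalpy at ωB97M-V/def2-TZVP//B3LYP-D3(BJ)/def2-SVP in the gas phase. Harmonic free energy brings a barrier of 31.9 kcal/mol above the reactant at its lowest located minimum, in free energy (harmonic, 1 atm) at ωB97M-V/def2-TZVP//B3LYP-D3(BJ)/def2-SVP in the gas phase. Treating the low modes after Grimme brings a barrier of 30.9 kcal/mol above the reactant at its lowest located minimum, in free energy (low modes after Grimme, 1 atm) at ωB97M-V/def2-TZVP//B3LYP-D3(BJ)/def2-SVP in the gas phase. Going from electronic energy to free energy (low modes after Grimme, 1 atm) at B3LYP-D3(BJ)/def2-SVP in the gas phase moves the barrier, counted from the reactant at its lowest located minimum, by 0.1 kcal/mol: the two values count as about the same. On the other standard state, the harmonic treatment carries a barrier of 31.9 kcal/mol above the reactant at its lowest located minimum, in free energy (harmonic, 1 M) at ωB97M-V/def2-TZVP//B3LYP-D3(BJ)/def2-SVP in the gas phase. The low-mode treatment on that state carries a barrier of 30.9 kcal/mol above the reactant at its lowest located minimum, in free energy (low modes after Grimme, 1 M) at ωB97M-V/def2-TZVP//B3LYP-D3(BJ)/def2-SVP in the gas phase.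

Last, where the step leads. The path shows a reaction energy of -19.2 kcal/mol between the minima at the two ends of the path, in electronic energy at ωB97M-V/def2-TZVP//B3LYP-D3(BJ)/def2-SVP in the gas phase. The calculation also finds a reaction energy of -20.0 kcal/mol between the minima at the two ends of the path, in electronic energy at B3LYP-D3(BJ)/def2-SVP in the gas phase. The step has a reaction energy of -15.2 kcal/mol between the reactant and the product, each at its lowest located minimum, in electronic energy at ωB97M-V/def2-TZVP//B3LYP-D3(BJ)/def2-SVP in the gas phase. The blind forecast of -17.0 kcal/mol for the reaction energy in electronic energy between the reactant and the product, each at its lowest located minimum at ωB97M-V/def2-TZVP//B3LYP-D3(BJ)/def2-SVP in the gas phase lies 1.8 kcal/mol under the calculated value and counts as a hit.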